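Let us begin with what the forecaster could see, and what it could not. It had the structures and the bonds that change; it had no number of the calculation. We put the same drawing on the board and work from that alone: `C(Cn1c(=O)c2nc([nH]c2n(c1=O)CCC)-c1cn[c:7]([O-:4])cc1)C.c1cc([CH2:3][Br:5])ccc1F>>n1(CCC)c(n(CCC)c2c(nc([nH]2)-c2cc[c:7]([O:4][CH2:3]c3ccc(cc3)F)nc2)c1=O)=O.[Br-:5]`

The step is an SN2 attack on an alkyl halide by an aryloxide.

Let us read the drawing. The substrate carries its negative charge on O4, and O4 is bonded to C7 of a six-membered ring that holds one nitrogen. That ring is joined to a fused bicyclic unit with two propyl groups on nitrogen. In the fluorobenzyl bromide, C3 is a methylene carbon bonded to Br5 and to a benzene ring with fluorine para to it. O4-C3 forms and C3-Br5 breaks. Bromide is the other product.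

What would somebody make of this with no numbers? The forecaster reasoned that O4 would attack C3 from the rear as bromide left. It reasoned that the charge would be shared between O4, the ring nitrogen and the ring carbons. The forecaster thought that the electron-poor fused unit would pull density further away from O4. Such an oxygen should be a moderate nucleophile. The forecaster judged the electrophile favourable, and it reasoned that bromide would be an excellent leaving group. The benzylic ring should also help the transition state by overlap at the reacting carbon. The forecaster expected the anion to give up stabilisation and to lose favourable contacts with its partner, so a barrier should remain. It expected a somewhat loose benzylic transition state. C3-Br5 should be stretched against the reactant, and O4-C3 should stay long against the product. The forecaster concluded on one barrier and one length for each bond.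

Now we open the calculation. Both geometries and energies stem from OrbMol v2, which is a neural network potential. Barriers start from the partners' complex, as gas-phase electronic energy, except where stated. For this step we get a barrier of 13.2 kcal/mol. The blind guess of 10.0 kcal/mol for the barrier proved 3.2 kcal/mol too low. The path started from a single initial conformer.

With the energy on the board, we look at the transition state itself. GFN2-xTB supplied charges and Wiberg bond orders. The substrate has given up charge at the transition state, and the fluorobenzyl bromide has taken up charge at the transition state. Around C3 we find an angle O4-C3-Br5 of 166° at the saddle. The two bonds at that carbon show O4-C3 with a bond order of 0.28 at the saddle point and C3-Br5 with a bond order of 0.50. The oxygen's bond to the ring goes on the board as well, as C7-O4 with a bond order of 1.41.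

Now the distances. The bond that breaks has C3-Br5 measuring 1.98 Å at the start of the path and C3-Br5 measuring 2.46 Å at the transition state. The guess of 2.40 Å for C3-Br5 came out 0.06 Å too short. For the new bond we set O4-C3 measuring 1.44 Å in the path's last minimum beside an O4-C3 distance of 2.07 Å at the saddle point. The guess of 2.03 Å for O4-C3 lay 0.04 Å too short. The potential was fitted to ωB97M-V in def2-TZVPD.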